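The reactant end of the path holds `C[CH:10]([CH2:3][OH:4])CO[CH:5]=[O:6]`, an alcohol and a formate ester in one molecule. C3 carries the hydroxyl group O4-H4 and is joined to C10. C10 also bears a methyl group and a methylene group, and the oxygen on that methylene group links it to the formyl carbon C5, which is doubly bonded to O6. With labels on the reacting atoms, the change as drawn is `C[CH:10](CO[CH:5]=[O:6])[CH2:3][OH:4]>>C[CH2:10]CO[CH:5]([OH:6])[CH:3]=[O:4]`. Reading the two sides against each other, three bonds form, C10-H3, C3-C5 and O6-H4, and three break, C3-H3, O4-H4 and C10-C3. C3-O4 rises to a double bond and C5-O6 drops to a single bond. C3 thus leaves C10 and ends on C5 as a new formyl carbon, H3 moves from C3 to C10, and H4 moves from O4 to O6. In the drawn product, `C[CH2:10]CO[CH:5]([OH:6])[CH:3]=[O:4]`, C10 belongs to a propyl group, and C5 carries the oxygen of that group, a hydroxyl group and C3.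

The level is B3LYP-D3(BJ)/def2-SVP in the gas phase and the energies are given in electronic energy, unless something else is named; a barrier is counted from the minimum at the reactant end of the path. By bond order is meant the Wiberg bond order in the IAO basis, by charge the IAO charge. The path runs in one stage. Where on the path does the transition state lie? The transition state lies at 41% of the stretch of the path in which the bonds change, and judged by how far the bond changes have come, the transition state is early. How high does it stand? The calculation gives a barrier of 98.0 kcal/mol in electronic energy above the minimum at the reactant end of the path at B3LYP-D3(BJ)/def2-SVP in the gas phase, beside a barrier of 98.8 kcal/mol in electronic energy above the minimum at the reactant end of the path at ωB97M-V/def2-TZVP//B3LYP-D3(BJ)/def2-SVP in the gas phase.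

Do these six bonds change together or one after the other? Along the path C3-C5 and C10-C3 change together, and along the path O4-H4 and O6-H4 change together. Along the path O4-H4 lags behind C10-C3. Where do C3-C5 and C10-C3 reach the middle of their change? C3-C5 reaches half of its change at 38% of the stretch of the path in which the bonds change, and C10-C3 reaches half of its change at 40% of that stretch. And O6-H4 and O4-H4? O6-H4 reaches half of its change at 58% of that stretch, and O4-H4 reaches half of its change at 58% of that stretch. How do O4-H4 and O6-H4 stand at the transition state, and how does C10-C3 stand beside them? At the transition state, O4-H4 and O6-H4 are about equally far along, and at the transition state, O4-H4 is less advanced than C10-C3. And the two carbon-carbon changes at the transition state? C3-C5 and C10-C3 are about equally far along at the transition state.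

C3 is the atom to follow along the path: it gives up H3 and C10 and takes on C5. 50% into the stretch of the path in which the bonds change, the electronic energy at B3LYP-D3(BJ)/def2-SVP in the gas phase stands at 94.3 kcal/mol above the minimum at the reactant end of the path; C10-H3 is 1.18 Å long (bond order 0.55), C3-C5 is 1.91 Å long (0.62), O6-H4 is 1.40 Å long (0.30), C3-H3 is 1.32 Å long (0.33), O4-H4 is 1.10 Å long (0.56), C10-C3 is 1.97 Å long (0.34). C10 and O6 are the atoms to read at the next point. 98% into that stretch the energy stands at 42.2 kcal/mol; C10-H3 is 1.11 Å long (bond order 0.88), C3-C5 is 1.61 Å long (0.89), O6-H4 is 0.98 Å long (0.77), C3-H3 is 1.79 Å long (0.06), O4-H4 is 1.73 Å long (0.09), C10-C3 is 2.42 Å long (0.04). The point at 98% of that stretch is not the path's end: its energy stands 22.0 kcal/mol above the minimum at the product end of the path. The step as a whole comes with a reaction energy of 20.2 kcal/mol in electronic energy between the minima at the two ends of the path at B3LYP-D3(BJ)/def2-SVP in the gas phase.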